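You have two bonds to break in `C[C@]1(S(C)(=O)=O)C[C@H:4]2[CH:3]=[N:2][C@@H:5]1[N:7]=[N:1]2>>C[C@]1(S(C)(=O)=O)C[CH:4]=[CH:3][N:2]=[CH:5]1.[N:1]#[N:7]`, C4-N1 and N7-C5, and no new bond joins atoms that were apart. The step drawn here, read from left to right, is a retro-Diels-Alder loss of dinitrogen from the bicyclic adduct of an azine and an alkene. What does the reactant look like? Take `C[C@]1(S(C)(=O)=O)C[C@H:4]2[CH:3]=[N:2][C@@H:5]1[N:7]=[N:1]2`: it has two bridgehead carbons, C4 and C5, and three bridges of two atoms each run between them. One bridge is N1 and N7, joined by a double bond, with N1 on C4 and N7 on C5. Another is C3 and N2, also joined by a double bond, with C3 on C4 and N2 on C5. The remaining bridge is a methylene carbon on C4 and a quaternary carbon on C5. What sits at the reacting atoms? Each bridgehead carries one hydrogen, and the quaternary carbon beside C5 bears a methyl group and a methylsulfonyl group. What comes out? You get dinitrogen, `[N:1]#[N:7]`, where N1-N7 rises to a triple bond, and the six-membered ring `C[C@@]1(S(C)(=O)=O)[CH:5]=[N:2][CH:3]=[CH:4]C1`. In that ring, C4-C3 rises to a double bond, C5-N2 rises to a double bond, and N2-C3 drops to a single bond. Counted from the reactant at its lowest located minimum: electronic energies, gas phase, geometries from B3LYP-D3(BJ)/def2-SVP throughout. This step's barrier is 6.9 kcal/mol at B3LYP-D3(BJ)/def2-SVP and 9.5 kcal/mol at ωB97M-V/def2-TZVP: it moves by +2.6 kcal/mol. Of its class 376 steps are computed alike: for them that move has a median of +3.3 kcal/mol, and eight of ten lie between +2.8 kcal/mol and +3.8 kcal/mol: this step lies under the lower end of that span. For a next step computed alike expect the barrier at ωB97M-V/def2-TZVP within 0.5 kcal/mol of its barrier at B3LYP-D3(BJ)/def2-SVP plus the class's median: eight of ten or more of the counted steps lay inside. If nothing is added, this step's barrier at B3LYP-D3(BJ)/def2-SVP is 2.6 kcal/mol off the one at ωB97M-V/def2-TZVP; the class's median added gives a sum of 10.2 kcal/mol, 0.7 kcal/mol away: outside the allowance. The 376 steps counted include this step.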